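In `C1CC1[N+:4](=[CH2:6])[O-:1].COC(=O)[C:8]#[N:7]>>COC(=O)[C:8]1=[N:7][CH2:6][N:4](C2CC2)[O:1]1`, two bonds have to be made, C6-N7 and O1-C8, and none has to be broken outright. The step drawn here, read from left to right, is a 1,3-dipolar cycloaddition of a nitrone to a cyano group. One molecule on the left is the nitrone, with a positive formal charge on N4, a negative formal charge on O1, and a double bond C6-N4 to a methylene carbon that carries two hydrogens. A cyclopropyl group sits on N4. The other molecule on the left is the methyl ester of cyanoformic acid: its cyano group holds the triple bond N7-C8, the ester carbonyl carbon is attached at C8, and N7 is a terminal nitrogen with no substituent. The right side holds a single neutral molecule, built on a five-membered ring whose ring atoms are O1, C8, N7, C6 and N4. The new bond C6-N7 links the methylene carbon of the nitrone to the nitrogen of the cyano group. The new bond O1-C8 links the nitrone oxygen to the cyano carbon. C6-N4 drops to a single bond, and both formal charges are gone from the product. N7-C8 is a double bond in the ring, and the ester group stands on that ring carbon. In this class two molecules become one; energies, geometries and harmonic frequencies alike come from B3LYP-D3(BJ)/def2-SVP, gas phase; the two reaction energies told here are taken between the separate, relaxed molecules of the two sides, as the product side's energy less the reactant side's; each species counts as an ideal gas at 1 atm, 298.15 K; what is called the entropy term is minus the temperature times the change of entropy: plus where entropy is lost, minus where it is gained. A correction of +16.0 kcal/mol leads from this step's reaction energy of -28.7 kcal/mol in electronic energy to -12.7 kcal/mol in free energy. By itself the entropy term is +13.3 kcal/mol: of two molecules' translation and rotation only one molecule's is left in the product; beside the entropy term stands +2.7 kcal/mol of zero-point energy and thermal enthalpy. Leaving the class aside and counting all 30,148 computed steps in which two molecules become one, none larger than 28 non-hydrogen atoms, the corrections centre on a median of +18.1 kcal/mol, with four in five between +16.0 kcal/mol and +19.8 kcal/mol; so the rule by the count of molecules reads, for a step of no known class: its electronic reaction energy plus 18.1 kcal/mol, with 2.1 kcal/mol as the margin. The margin is too narrow for some kinds of joining, though, whose correction is only about 15 kcal/mol. In this class by itself 69 steps are counted: a median correction of +16.5 kcal/mol, with four in five from +15.8 kcal/mol to +17.2 kcal/mol; this step's own correction lies inside that range. The reaction energy in free energy of a further step of this class is estimated as its electronic reaction energy plus 16.5 kcal/mol, the margin being 0.7 kcal/mol (how far that range reaches from its median: at least four in five of the counted steps stay within that margin); both margins are on the correction between the two kinds of energy, neither on the level's own error. The rule by the count of molecules, worked on this step, gives -10.6 kcal/mol where the calculation has -12.7 kcal/mol: 2.1 kcal/mol apart, inside that rule's margin of 2.1 kcal/mol. The class's rule on this step: -28.7 kcal/mol plus 16.5 kcal/mol gives -12.2 kcal/mol, which lies 0.5 kcal/mol from the computed -12.7 kcal/mol, inside the class's margin of 0.7 kcal/mol; the nearer estimate is the class's.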